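Question: for the rearrangement `CNC(=O)/[CH:4]=[CH:1]/[O:2][CH2:3][CH:8]=[CH2:7]>>CNC(=O)[C@H:4]([CH2:7][CH:8]=[CH2:3])[CH:1]=[O:2]`, where along the path does the transition state lie, and in what sequence do the two sigma bonds change?

The reactant `CNC(=O)/[CH:4]=[CH:1]/[O:2][CH2:3][CH:8]=[CH2:7]` is an allyl vinyl ether. C4 bears the methylamide carbonyl group and is doubly bonded to C1. C1 is bound to the ether oxygen O2, and O2 carries the methylene carbon C3. C3 is joined to C8, which is doubly bonded to the terminal methylene carbon C7. In the product `CNC(=O)[C@H:4]([CH2:7][CH:8]=[CH2:3])[CH:1]=[O:2]` the allyl group is attached to C4 through C7, and C1 with O2 makes up an aldehyde group next to the amide. As drawn, C4-C7 forms and O2-C3 breaks. C1-O2 rises to a double bond and C3-C8 rises to a double bond. C4-C1 drops to a single bond and C8-C7 drops to a single bond. At the transition state the reacting atoms form a ring of six atoms, in the boat shape, with the amide carbonyl group s-cis to the reacting C4-C1 double bond.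

From the structures one would expect a single pass through this cyclic array, with no intermediate. The forecaster reasoned that the boat shape should add to the barrier relative to the chair alternative. It reasoned that the amide carbonyl group on C4 should take some of this back by stabilising negative character on the vinyloxy fragment. The forecaster weighed these two effects against each other and expected the barrier to follow from that balance. The forecaster argued that the stabilised fragment should make the loosening of O2-C3 the more advanced event, while C4-C7 would still be long. The forecaster thought the release of energy would place the transition state about midway.

Two conventions are needed for the walk along the path. For the energies, what follows is electronic energy at B3LYP-D3(BJ)/def2-SVP in the gas phase wherever nothing else is named, with each barrier counted from the minimum at the reactant end of the path. For the bonds, bond orders are Wiberg bond orders in the IAO basis and charges are IAO charges.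

On the reactant side of the summit, the thing to look at is the ether linkage beside the gap between the two carbon termini: at 25% of the stretch of the path in which the bonds change the electronic energy at B3LYP-D3(BJ)/def2-SVP in the gas phase is 29.3 kcal/mol above the minimum at the reactant end of the path, with C4-C7 at 2.54 Å (bond order 0.14), O2-C3 at 1.82 Å (0.58). The top of the profile comes next, and the calculation gives a barrier of 31.6 kcal/mol in electronic energy above the minimum at the reactant end of the path at B3LYP-D3(BJ)/def2-SVP in the gas phase. A single-point energy on the same geometry yields a barrier of 37.4 kcal/mol in electronic energy above the minimum at the reactant end of the path at ωB97M-V/def2-TZVP//B3LYP-D3(BJ)/def2-SVP in the gas phase. Concerning the height, the blind forecast of 29.0 kcal/mol for the barrier in electronic energy above the minimum at the reactant end of the path at B3LYP-D3(BJ)/def2-SVP in the gas phase lies 2.6 kcal/mol under the calculated value. For the location of the summit, the transition state lies at 39% of the stretch of the path in which the bonds change. The blind forecast that the transition state would be central holds: judged by how far the bond changes have come, the transition state is central.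

Beyond the summit, the same two distances are worth reading again on the product side: at 74% of the stretch of the path in which the bonds change the electronic energy at B3LYP-D3(BJ)/def2-SVP in the gas phase is 18.6 kcal/mol above the minimum at the reactant end of the path, with C4-C7 at 1.97 Å (bond order 0.72), O2-C3 at 2.34 Å (0.07).

Now the sequence of the two sigma bonds. O2-C3 is half changed at 32% of the stretch of the path in which the bonds change, and C4-C7 is half changed at 56% of that stretch. Turning to that sequence: the blind forecast that O2-C3 would change before C4-C7 along the path holds: along the path C4-C7 lags behind O2-C3. As to the number of stages, the forecast that the path would run in one stage holds: the path has a single stage.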